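The forecaster could see the two drawn structures, the list of bonds that change, and the method to be used. It could see no energy, no distance and no bond order from the calculation. The reactant is `[H]/N=[C:5](/N)[NH:4][C:3](N)=[C:1](O)O` and the product is `[H]/N=[C:5](/N)[C:1](O)(O)/[C:3](N)=[N:4]\[H]`, one molecule on each side.

Reading the drawings is simple enough. In the reactant C5 carries an imino group and an amino group and is bonded to N4. N4 is bonded to C3, and C3 carries an amino group and a double bond to C1, which bears two hydroxyl groups. In the product C5 is bonded to C1. C5-N4 breaks and C1-C5 forms. C1-C3 drops to a single bond, and C3-N4 rises to a double bond. The reacting atoms C1, C3, N4 and C5 make a ring of four atoms at the saddle point.

The forecaster reasoned that C1 should be the pushing partner and that C5 should be the carbon that takes the push. It expected the nitrogen groups on C5 to steady the positive character on the shifting carbon. It also expected the hydroxyl and amino groups on the other side to help, so that the usual penalty for such a shift would be softened. The forecaster thought that the tight arrangement of the reacting atoms would give poor overlap. It judged that the product side would offer no generous gain in energy, and it expected a high barrier on those two counts. The forecaster assumed that bond making and bond breaking would be of like strength. It concluded that the transition state should be central, with both changing bonds stretched to like degrees.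

Now the geometry of the saddle point. The calculation gives lengths of 1.51 Å for C5-N4 and 1.96 Å for C1-C5 at the transition state.

For the electronic side of the same picture, the bond orders are of Wiberg's kind, in the IAO basis and the charges are IAO charges, at B3LYP-D3(BJ)/def2-SVP on the data set's geometries. The calculation gives C5-N4 with a bond order of 0.85 at the transition state and C1-C5 with a bond order of 0.45. The two bonds of the backbone come out as C1-C3 with a bond order of 1.07 and C3-N4 with a bond order of 1.37. On how much each has changed: C5-N4 has made 22% of its change in bond order, and C1-C5 has made 49% of its change in bond order. Set side by side, at the transition state, C5-N4 is less advanced than C1-C5. By length and by bond order, the two bonds are stretched less evenly than the forecaster expected. On the pair as a whole, the two forming and breaking bonds have made 36% of their change in bond order on average at the transition state. The charges on the three atoms of the exchange are given as C5 with a charge of 0.30 e, C1 with a charge of 0.23 e and N4 with a charge of -0.30 e.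

The next question is how high the saddle point stands. A word on conventions: what follows is electronic energy at B3LYP-D3/TZVP in the gas phase wherever nothing else is named, with each barrier counted from the reactant as the data set optimised it on its own. The RGD1 data set gives the energies, at B3LYP-D3/TZVP; ours, on the set's geometries, are the bond orders and charges, at B3LYP-D3(BJ)/def2-SVP; the set assigned the saddle point to this reaction with a trained classifier, and it reports no path followed from it at a DFT level. The data set lists this step in the opposite direction: the side told here as the reactant is the one that it lists as the product, and the barrier told here is counted from the data set's own energies of the saddle point and of that side.

The calculation gives a barrier of 56.7 kcal/mol in electronic energy at B3LYP-D3/TZVP in the gas phase (above the reactant as the data set optimised it on its own). For the balance between the two sides it gives a reaction energy of -8.0 kcal/mol in electronic energy at B3LYP-D3/TZVP in the gas phase (between the molecules of the two sides, each as the data set optimised it on its own). For the way back it gives a 64.7 kcal/mol reverse barrier in electronic energy at B3LYP-D3/TZVP in the gas phase (above the product as the data set optimised it on its own).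

That leaves the four items to go through one by one. On the height of the climb: the blind forecast of 48.0 kcal/mol for the barrier in electronic energy at B3LYP-D3/TZVP in the gas phase (above the reactant as the data set optimised it on its own) lies 8.7 kcal/mol under the calculated value. On the breaking bond: the blind forecast of 1.90 Å for C5-N4 at the transition state is 0.39 Å longer than the calculated value. On the forming bond: the forecast of 2.05 Å for C1-C5 is 0.09 Å longer than the calculated value and counts as a hit. On where the saddle point stands between the two sides: the blind forecast that the transition state would be central does not hold: the saddle point is early.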